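Look first at what is drawn, because you can read a lot before any number arrives: `CC(=O)[C:5](C)=[N+:7]=[N-:4].CCC[C:9]#[C:8]C>>CCC[C:9]1=[C:8](C)[C@:5](C)(C(C)=O)[N:7]=[N:4]1`. C5, the carbon of the diazo unit, carries a methyl group and an acetyl group. Across from it stands the alkyne, with a methyl group on C8 and a propyl group on C9. Which bonds must form? Two: C5-C8 and N4-C9. The product ring holds five atoms, C5-N7 drops to a single bond, and the triple bond C8-C9 becomes a double bond in that ring.

Now here is the second reaction: `COC(=O)[C:5](C)=[N+:7]=[N-:4].CCC[C:9]#[C:8]C>>CCC[C:9]1=[C:8](C)[C@:5](C)(C(=O)OC)[N:7]=[N:4]1`. What has changed? Only the group on C5, where the acetyl group gives way to the methoxycarbonyl group. Notice that this group sits directly on an atom that gains a bond.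

What would you expect from the structures alone? The forecaster reasoned that the filled orbital of the dipole would interact with the empty orbital of the triple bond. It reasoned that pulling electron density out of C5 would lower that orbital and weaken the interaction. It judged a ketone to be a stronger acceptor than an ester. It argued that the alkoxy oxygen would feed electron density back into the ester carbonyl. The acetyl dipole should then be the more stabilised one and the harder to distort. The forecaster expected the methoxycarbonyl member to have the lower barrier, and it judged how wide that gap would be.

Unless the sentence names something else, read every energy as electronic energy at ωB97M-V/def2-TZVP on geometries from B3LYP-D3(BJ)/def2-SVP in the gas phase and every barrier as measured from the separated molecules. Which way does the change go? The blind forecast that the methoxycarbonyl member would have the lower barrier does not hold: the barrier in electronic energy above the separated molecules at ωB97M-V/def2-TZVP//B3LYP-D3(BJ)/def2-SVP in the gas phase for the methoxycarbonyl member, 19.6 kcal/mol, is higher than that for the acetyl member, 18.5 kcal/mol. Next, the size of the gap: the blind forecast of 1.5 kcal/mol for the gap by which the methoxycarbonyl member would lie below the other, both barriers taken in electronic energy above the separated molecules at ωB97M-V/def2-TZVP//B3LYP-D3(BJ)/def2-SVP in the gas phase, came out 2.6 kcal/mol too large. Setting the two members side by side, the barrier in electronic energy above the separated molecules at ωB97M-V/def2-TZVP//B3LYP-D3(BJ)/def2-SVP in the gas phase of the acetyl member lies 1.1 kcal/mol below that of the methoxycarbonyl member.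

So what do you find when you open up the two transition states? Charges are IAO charges and bond orders are Wiberg bond orders in the IAO basis, at B3LYP-D3(BJ)/def2-SVP. Begin at the changed atom with C5-C8, then move across to N4-C9, and look at the charges on the reacting atoms as you go: the two members are about the same in the share of its change in bond order that C5-C8 has made, the share of its change in bond order that N4-C9 has made, the charge on C5, the charge on N4, the charge on C8 and the charge on C9, all at the transition state. Within each member, compare the two forming bonds: N4-C9 and C5-C8 are about equally far along at the transition state of the acetyl member, and N4-C9 and C5-C8 are about equally far along at the transition state of the methoxycarbonyl member. Where on the path do these structures stand? The transition state is early in both members.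

And where does the step end? You arrive at the ring, `CCCC1=C(C)[C@](C)(C(C)=O)N=N1` for the acetyl member and `CCCC1=C(C)[C@](C)(C(=O)OC)N=N1` for the methoxycarbonyl member, and the reaction energy in electronic energy between the separate, relaxed molecules of the two sides at ωB97M-V/def2-TZVP//B3LYP-D3(BJ)/def2-SVP in the gas phase for the acetyl member, -51.0 kcal/mol, is lower than that for the methoxycarbonyl member, -49.9 kcal/mol. Finally, put the two barriers beside each other once more: the barrier in electronic energy above the separated molecules at B3LYP-D3(BJ)/def2-SVP in the gas phase for the methoxycarbonyl member, 15.6 kcal/mol, and that for the acetyl member, 14.8 kcal/mol, are about the same.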